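`C[N+:6]([C-:9](c1ccco1)[CH:7]=[CH2:5])=[CH2:4]>>C[N:6]1[C:9](c2ccco2)=[CH:7][CH2:5][CH2:4]1`

`C[Si](C)(C)[C-:9]([CH:7]=[CH2:5])[N+:6](C)=[CH2:4]>>C[Si](C)(C)[C:9]1=[CH:7][CH2:5][CH2:4][N:6]1C`

Read from left to right, both reactions drawn here are of one class: each is a 1,5-electrocyclisation of a C-vinyl azomethine ylide.

The single change between the two structures is the group on C9: a 2-furyl group in the 2-furyl member, a trimethylsilyl group in the trimethylsilyl member. Everything else in the two reactants is the same. N6 bears a methyl group and a formal positive charge, and is joined by a double bond to the methylene carbon C4. C9, also bonded to N6, bears the formal negative charge and carries a vinyl group made up of C7 and C5, with C5 as its methylene end. In both members the new bond C4-C5 forms and closes the ring, and no bond breaks. In the same step, N6-C4 drops to a single bond, C7-C5 drops to a single bond, and C9-C7 rises to a double bond. The varied group stands on C9, which takes on no new partner: it is bonded to N6 and to C7, each of them next to one end of the new bond. The 2-furyl group, a five-membered ring containing oxygen, is attached through a ring carbon beside that oxygen; the trimethylsilyl group is attached through silicon, which carries three methyl groups. Each product is neutral and holds a five-membered ring. The ring atoms are N6, C4, C5, C7 and C9, and the varied group remains on C9, now one end of the ring's double bond.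

Both members' barriers are counted from the reactant at its lowest located minimum; both kinds of energy rest on the geometries computed at B3LYP-D3(BJ)/def2-SVP, and the harmonic frequencies are computed there too; all barriers here come from one level, B3LYP-D3(BJ)/def2-SVP, in the gas phase; gaps of 1.0 kcal/mol or less are left uncalled; a zero-point-corrected energy holds the electronic energy and the zero-point energy of the harmonic vibrations. For the 2-furyl member the barrier in electronic energy is 11.8 kcal/mol, for the trimethylsilyl member it is 9.2 kcal/mol; between the two lies a gap of 2.6 kcal/mol, the trimethylsilyl member being the lower. The 2-furyl member comes to a barrier of 11.6 kcal/mol in the zero-point-corrected energy, the trimethylsilyl member to one of 8.4 kcal/mol: the two lie 3.2 kcal/mol apart, and the trimethylsilyl member has the lower barrier. The 2-furyl member's barrier moves by -0.2 kcal/mol from electronic energy to the zero-point-corrected energy, the trimethylsilyl member's by -0.8 kcal/mol: the gap (the trimethylsilyl member's barrier less the 2-furyl member's) goes from -2.6 kcal/mol to -3.2 kcal/mol and so moves by 0.6 kcal/mol. Taking the counted pairs of the class together, 123 pairs of 79 reactions, the sizes of the moves have these medians: 0.2 kcal/mol for a barrier, 0.1 kcal/mol for a gap; for eight of ten gaps the move is 0.3 kcal/mol or less; the order that is called in electronic energy, in 61 pairs, stands in the zero-point-corrected energy in 61, is turned round in none and is too close to call in none; the count takes in this pair too. Where a further pair of the class comes in, the gap in the zero-point-corrected energy is estimated as the gap in electronic energy, plus or minus 0.3 kcal/mol in eight cases of ten; the barriers themselves move at least twice as far: 0.2 kcal/mol in the median against 0.1 kcal/mol; none of these numbers says how accurate the harmonic treatment is. With 0.6 kcal/mol, the move of this pair's gap lies beyond the allowance of 0.3 kcal/mol; and the order stands: the lower barrier is the trimethylsilyl member's in electronic energy and in the zero-point-corrected energy.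

How often such an estimate holds was counted on some computed cases of the class; for further cases it may hold less often.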